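Which bonds have to be made and broken in `c1ccc([C:3]#[N+:6][S-:7])cc1.[CH:4]#[CH:2]>>c1ccc(-[c:3]2[n:6][s:7][cH:2][cH:4]2)cc1`, and what barrier does this step have?

Two bonds have to be made, C3-C4 and S7-C2, and the two bonds that give up bond order are C3-N6 and C4-C2. The step drawn here, read from left to right, is a 1,3-dipolar cycloaddition of a nitrile sulfide to an alkyne.

Start with the nitrile sulfide. A phenyl ring stands on C3, C3 is joined to N6 by a triple bond, and N6 carries S7 at the end of the chain. The drawing places a positive formal charge on N6 and a negative one on S7. The two ends of this three-atom unit are therefore C3 and S7, and these are the atoms that take up new bonds. C3 has the phenyl ring as its one substituent, S7 has no partner beyond N6, and N6, in the middle, takes no new partner.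

The other molecule is ethyne. C4 and C2 are joined by a triple bond, and each bears one hydrogen and no other group. The labels pair C4 with C3 and C2 with S7.

Nothing breaks outright in this step: N6 stays joined to S7 and to C3, and C4 stays joined to C2.

What is new in the product is a five-membered ring of C3, N6, S7, C2 and C4, an isothiazole with no formal charges left. The ring bears the phenyl group at C3 and one hydrogen each at C4 and C2. In a Kekulé drawing of it, C3-N6 and C4-C2 are double bonds.

Electronic energies in the gas phase, barriers from the separated molecules; both levels on geometries from B3LYP-D3(BJ)/def2-SVP. From B3LYP/def2-SVP to B3LYP-D3(BJ)/def2-SVP this step's barrier goes from 12.3 kcal/mol to 6.5 kcal/mol: by -5.8 kcal/mol. Its class, 298 steps computed alike, has a median of -8.1 kcal/mol for that change, with eight of ten from -10.0 kcal/mol to -6.1 kcal/mol: this step lies over the upper end of that span. For a next step of this class computed alike: add the class's median to the barrier at B3LYP/def2-SVP and allow for 2.0 kcal/mol: so near the sum came to the barrier at B3LYP-D3(BJ)/def2-SVP in eight of ten or more of these steps. For this step the sum did not come within the allowance: 4.2 kcal/mol, 2.3 kcal/mol from its barrier at B3LYP-D3(BJ)/def2-SVP.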